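`c1ccc(-[c:8]2[n:2][n:11][cH:5][n:7][n:1]2)nc1.CO[C:6]#[CH:3]>>CO[C:6]1=[CH:3][C@H:5]2[N:11]=[N:2][C@:8]1(c1ccccn1)[N:1]=[N:7]2`

`c1ccc(-[c:8]2[n:2][n:11][cH:5][n:7][n:1]2)nc1.C[C:6]#[CH:3]>>C[C:6]1=[CH:3][C@H:5]2[N:11]=[N:2][C@:8]1(c1ccccn1)[N:1]=[N:7]2`

Read from left to right, both reactions drawn here are of one class: each is a Diels-Alder reaction of an azine with an alkyne.

The two structures differ at one position, the group on C6: the methoxy member carries a methoxy group there, bonded through its oxygen, and the methyl member carries a methyl group. In each member this group belongs to a terminal alkyne, whose other carbon, C3, bears a hydrogen. The other reactant is the same molecule in both reactions, a tetrazine: a six-membered ring of four nitrogen atoms and two carbon atoms, with the nitrogens in two adjacent pairs. Of its ring carbons, C5 bears a hydrogen and C8 bears a pyridine ring, attached through the carbon next to the pyridine nitrogen.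

In both reactions C8-C6 forms and C5-C3 forms, so the alkyne spans the two ring carbons of the tetrazine. No bond breaks as drawn. C6-C3 drops to a double bond. In the tetrazine ring, C8-N1, C8-N2, N7-C5 and N11-C5 each drop to a single bond, while N1-N7 rises to a double bond, as does N2-N11. The changed group sits directly on C6, an atom that gains a bond. Each product is a bridged bicycle with C5 and C8 as bridgeheads, joined by three two-atom bridges: N2-N11, N1-N7 and C6-C3. All four nitrogen atoms remain in it.

Both kinds of energy rest on the geometries computed at B3LYP-D3(BJ)/def2-SVP, and the harmonic frequencies are computed there too; which barrier is the lower is said only for gaps over 1.0 kcal/mol; all barriers here come from one level, B3LYP-D3(BJ)/def2-SVP, in the gas phase; either member's barrier starts from the separated molecules; a free energy here means 298.15 K and an ideal gas at 1 atm for every molecule; two freely moving molecules have become one body at the saddle point, which trades translation and rotation for vibration, and the free energy counts this trade where the electronic energy does not.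

The methoxy member's barrier stands at 7.6 kcal/mol and the methyl member's at 11.4 kcal/mol in electronic energy; the gap is 3.8 kcal/mol, and the lower barrier is the methoxy member's.

The barriers in free energy are 21.9 kcal/mol for the methoxy member and 25.2 kcal/mol for the methyl member: the methoxy member has the lower barrier, by 3.3 kcal/mol.

With the change of the kind of energy the methoxy member's barrier moves by +14.3 kcal/mol and the methyl member's by +13.8 kcal/mol: the gap (the methyl member's barrier less the methoxy member's) goes from +3.8 kcal/mol to +3.3 kcal/mol and so moves by 0.5 kcal/mol.

For the 150 pairs counted in this class, which 119 reactions make up, barriers move by 13.5 kcal/mol in the median, gaps by 1.1 kcal/mol, each taken without its sign; in eight of ten pairs the gap moves by 1.7 kcal/mol at most; of the 74 pairs with a called gap in electronic energy the order is the same in free energy for 43, the other way round for 1 and too close to call for 30; this pair is among those counted.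

If a further pair of this class is in question, the gap in free energy is usually found within 1.7 kcal/mol of the gap in electronic energy; against a gap's 1.1 kcal/mol, a barrier's own median move is 13.5 kcal/mol: twice as much or more; what is counted is what the change of the kind of energy does to a pair's gap, not the error of the harmonic treatment.

The gap of this pair moves by 0.5 kcal/mol, which lies within the 1.7 kcal/mol that covers eight cases of ten; the pair's order holds: the methoxy member has the lower barrier in electronic energy and in free energy.

How often such an estimate holds was counted on some computed cases of the class; for further cases it may hold less often.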